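Groups on the reacting atoms, read off `CO[C:6]1=[CH:4][C@@H:1]([Si](C)(C)C)[C:7]1=O>>CO[C:6](/[CH:4]=[CH:1]/[Si](C)(C)C)=[C:7]=O`: C1 carries the trimethylsilyl group and one hydrogen, C4 carries one hydrogen, C6 carries the methoxy group, and C7 is the carbonyl carbon. C1, C4, C6 and C7 make up a four-membered ring, with C7 joined to both C1 and C6.

Now the bond changes as drawn. C7-C1 breaks, so the ring is gone. C4-C1 rises to a double bond, C6-C4 drops to a single bond, and C7-C6 rises to a double bond. C7 thus ends up doubly bonded to both C6 and its oxygen.

As drawn, from left to right, this step is an electrocyclic ring opening of a cyclobutenone to a vinylketene.

The forecaster reasoned that the energy released by opening the four-membered ring should hold the barrier down. It argued that the silyl group on C1 would rotate outward and would help the opening. The methoxy group on C6 should change the barrier only slightly. The forecaster thought that the ring opening would be nearly balanced by the cost of trading a ketone and a carbon-carbon single bond for a ketene unit. It expected the methoxy group on the alpha carbon of that unit to disfavour the product, so the step should end above the reactant.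

Energies need a convention before they mean anything: the level is ωB97M-V/def2-TZVP//B3LYP-D3(BJ)/def2-SVP in the gas phase and the energies are given in electronic energy, unless something else is named; a barrier is counted from the reactant at its lowest located minimum.

The calculation gives a 32.9 kcal/mol barrier in electronic energy above the reactant at its lowest located minimum at ωB97M-V/def2-TZVP//B3LYP-D3(BJ)/def2-SVP in the gas phase. On the height of this climb: the blind forecast of 25.0 kcal/mol for the barrier in electronic energy above the reactant at its lowest located minimum at ωB97M-V/def2-TZVP//B3LYP-D3(BJ)/def2-SVP in the gas phase lies 7.9 kcal/mol under the calculated value.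

Next comes the vibrational correction, with a 31.3 kcal/mol barrier in electronic energy with zero-point energy above the reactant at its lowest located minimum at ωB97M-V/def2-TZVP//B3LYP-D3(BJ)/def2-SVP in the gas phase. Looking at that shift alone, going from electronic energy to electronic energy with zero-point energy at B3LYP-D3(BJ)/def2-SVP in the gas phase lowers the barrier, counted from the reactant at its lowest located minimum, by 1.7 kcal/mol.

The enthalpy of activation is the heat content of the transition state minus that of the reactant, with zero-point and thermal energy included in both. For this step the enthalpy entry is a 31.3 kcal/mol barrier in enthalpy above the reactant at its lowest located minimum at ωB97M-V/def2-TZVP//B3LYP-D3(BJ)/def2-SVP in the gas phase. Going from electronic energy to enthalpy at B3LYP-D3(BJ)/def2-SVP in the gas phase lowers the barrier, counted from the reactant at its lowest located minimum, by 1.6 kcal/mol.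

Free energy is the next stop, and the step has a 30.9 kcal/mol barrier in free energy (harmonic, 1 atm) above the reactant at its lowest located minimum at ωB97M-V/def2-TZVP//B3LYP-D3(BJ)/def2-SVP in the gas phase. Going from electronic energy to free energy (harmonic, 1 atm) at B3LYP-D3(BJ)/def2-SVP in the gas phase lowers the barrier, counted from the reactant at its lowest located minimum, by 2.0 kcal/mol.

Treating the low modes differently leads to a 31.0 kcal/mol barrier in free energy (low modes after Grimme, 1 atm) above the reactant at its lowest located minimum at ωB97M-V/def2-TZVP//B3LYP-D3(BJ)/def2-SVP in the gas phase. The matching shift: going from electronic energy to free energy (low modes after Grimme, 1 atm) at B3LYP-D3(BJ)/def2-SVP in the gas phase lowers the barrier, counted from the reactant at its lowest located minimum, by 1.9 kcal/mol.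

Last on the list is the standard state. Switching it leaves the step with a 30.9 kcal/mol barrier in free energy (harmonic, 1 M) above the reactant at its lowest located minimum at ωB97M-V/def2-TZVP//B3LYP-D3(BJ)/def2-SVP in the gas phase. Here going from electronic energy to free energy (harmonic, 1 M) at B3LYP-D3(BJ)/def2-SVP in the gas phase lowers the barrier, counted from the reactant at its lowest located minimum, by 2.0 kcal/mol. Combining that standard state with the low-mode treatment yields a 31.0 kcal/mol barrier in free energy (low modes after Grimme, 1 M) above the reactant at its lowest located minimum at ωB97M-V/def2-TZVP//B3LYP-D3(BJ)/def2-SVP in the gas phase. In that case going from electronic energy to free energy (low modes after Grimme, 1 M) at B3LYP-D3(BJ)/def2-SVP in the gas phase lowers the barrier, counted from the reactant at its lowest located minimum, by 1.9 kcal/mol.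

Now where the step leads. The path ends with an 11.4 kcal/mol reaction energy in electronic energy between the minima at the two ends of the path at ωB97M-V/def2-TZVP//B3LYP-D3(BJ)/def2-SVP in the gas phase. The geometry method alone has a 9.6 kcal/mol reaction energy in electronic energy between the minima at the two ends of the path at B3LYP-D3(BJ)/def2-SVP in the gas phase. A third value is an 11.0 kcal/mol reaction energy in electronic energy between the separate, relaxed molecules of the two sides at ωB97M-V/def2-TZVP//B3LYP-D3(BJ)/def2-SVP in the gas phase. The blind forecast of 3.0 kcal/mol for the reaction energy in electronic energy between the separate, relaxed molecules of the two sides at ωB97M-V/def2-TZVP//B3LYP-D3(BJ)/def2-SVP in the gas phase lies 8.0 kcal/mol under the calculated value.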